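In `Fc1c(F)c(F)c([C@@H:8]2[CH2:3][C:4](C(F)(F)F)=[N:9]2)c(F)c1F>>Fc1c(F)c(F)c(/[CH:8]=[N:9]\[C:4](C(F)(F)F)=[CH2:3])c(F)c1F`, a pentafluorophenyl group sits on C8 and a trifluoromethyl group on C4, the two ring carbons on either side of C3. The reactant is a four-membered ring of three carbons and one nitrogen, and it holds one carbon-nitrogen double bond. That double bond joins C4 to N9, and C4 carries no hydrogen. C8 bears one hydrogen besides its aryl group and is the stereocentre of the molecule, drawn with a defined configuration. C3 is a methylene carbon, bonded to C8 and to C4, with two hydrogens and no other substituent. N9 carries no substituent and is bonded to C8 by a single bond. The aryl ring on C8 has fluorine on all five of its free positions, and the three fluorines of the other group stand on one carbon, which is bonded directly to C4. The ring opens when C3-C8 breaks. C3-C4 rises to a double bond, leaving C3 as a methylene end. N9-C8 rises to a double bond, drawn in the (Z) form, and C4-N9 drops to a single bond. The product is an open chain in which N9 links the two new double bonds.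

The numbers of 40 reactions of our own computing, each, as drawn, a four-electron ring opening of a 1-azetine, stand together on a card (a summary in numbers, counted over reactions of one class) of this reaction's class; all of them start from a 1-azetine with a trifluoromethyl group at position 2 and a group at position 4; where a reaction has more than one path, the card counts the one that forms the new carbon-nitrogen double bond in the (Z) form. Energies are electronic energies at ωB97M-V/def2-TZVP//B3LYP-D3(BJ)/def2-SVP in the gas phase; a barrier counts from the minimum at the reactant end of the path. Half of the card's barriers lie under 39.2 kcal/mol, half over it; the middle eight tenths reach from 36.0 kcal/mol to 41.2 kcal/mol. On its own members, one left out at a time, the card's estimate errs by 1.6 kcal/mol on the mean and stays within two kcal/mol for 72% of them. Made without this reaction, the estimate is 39.2 kcal/mol. Computed for this reaction itself, the barrier is 40.9 kcal/mol. Held against the range that eight in ten of the card's barriers fill, this barrier lies inside it. The estimate is 1.7 kcal/mol too low; this miss is about as large as the card's mean error, 1.6 kcal/mol. At the saddle point, for C3-C8 the card's middle eight tenths run from 2.13 Å to 2.16 Å, the card's estimate is 2.15 Å, the calculated length 2.16 Å.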